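The forecaster could see structures and nothing else: the drawn reaction, the bonds that change, and the level and medium asked for. It could see no energy, no distance and no charge from the calculation. The reaction as drawn is `CC[C:5](C)=[N+:1]=[N-:2].COC(OC)[C:6]#[CH:8]>>CC[C@:5]1(C)[N:1]=[N:2][C:6](C(OC)OC)=[CH:8]1`. The step drawn here, read from left to right, is a 1,3-dipolar cycloaddition of a diazo compound to an alkyne. Partner A is `CC[C:5](C)=[N+:1]=[N-:2]`, which bears N1, N2 and C5, and partner B is `[CH:8]#[C:6]C(OC)OC`, which bears C6 and C8.

Reading the drawing costs nothing. C5 carries a methyl group and an ethyl group and is doubly bonded to N1, which is doubly bonded to the terminal N2. C8 is the terminal alkyne carbon and bears one hydrogen, while C6 bears the dimethoxymethyl group. C5-C8 and N2-C6 are the two new bonds, and the product is a ring of five atoms: C5, N1, N2, C6 and C8. In that ring N1-N2 and C8-C6 are drawn as double bonds, and C5 keeps its methyl and ethyl groups.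

What, then, has to be known? A sceptic wants the height of the barrier, the length of each new bond at the transition state, and how far the bonds have come by that point.

The forecaster reasoned that the methyl and ethyl groups would make C5 the more nucleophilic end of the diazo compound. It reasoned that the two oxygens of the dimethoxymethyl group would pull electron density inductively and leave the alkyne mildly electron-poor. The forecaster thought that two alkyl groups at C5 would make the approach harder than at an unsubstituted diazo carbon. It judged that the weak pull of the dimethoxymethyl group would compensate for this, and it guessed a definite figure for the barrier in enthalpy. The forecaster reasoned that nucleophilic C5 should lead the carbon-carbon bond forward, and that the terminal nitrogen N2 should be a poorer donor facing the substituted carbon C6. It guessed a length for C5-C8 and a greater one for N2-C6 at the transition state. The forecaster reasoned that forming two new single bonds from pi bonds should release a lot of energy, and that the transition state should therefore lie early.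

Now the question of height. What follows is enthalpy at ωB97M-V/def2-TZVP on geometries from B3LYP-D3(BJ)/def2-SVP in the gas phase, with each barrier counted from the separated molecules, wherever nothing else is named. What does it cost to bend the two partners into shape, and what comes back from their contact? In the calculation, the 14.4 kcal/mol of electronic energy to distort partner A, the 7.5 kcal/mol of electronic energy to distort partner B and the electronic interaction energy of -15.7 kcal/mol between them add up to the barrier of 6.2 kcal/mol in electronic energy above the separated molecules at B3LYP-D3(BJ)/def2-SVP in the gas phase. A sceptic next asks how firmly a barrier rests on the method chosen. Across the methods tried, the barrier in enthalpy above the separated molecules in the gas phase, always with the saddle point and the minima on both sides as optimised at B3LYP-D3(BJ)/def2-SVP, comes to 6.6 kcal/mol at B3LYP-D3(BJ)/def2-SVP, 13.4 kcal/mol at B3LYP/6-31G(d), 5.5 kcal/mol at B3LYP-D3(BJ)/6-31G(d), 9.3 kcal/mol at B3LYP-D3(BJ)/def2-TZVP and 9.7 kcal/mol at ωB97M-V/def2-TZVP. The blind forecast of 15.0 kcal/mol for the barrier in enthalpy above the separated molecules at ωB97M-V/def2-TZVP//B3LYP-D3(BJ)/def2-SVP in the gas phase came out 5.3 kcal/mol too high.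

What separates the two ends of the path? The computed answer is a reaction energy of -58.8 kcal/mol at ωB97M-V/def2-TZVP//B3LYP-D3(BJ)/def2-SVP in the gas phase, in enthalpy, between the separate, relaxed molecules of the two sides.

Then the geometry. How far apart do the atoms of the new bonds stand? The optimised structure has C5-C8 measuring 2.23 Å at the transition state; the forecast of 2.25 Å for C5-C8 came out 0.02 Å too long, which counts as a hit. For the remaining new bond the calculation has N2-C6 measuring 2.37 Å; the forecast of 2.50 Å for N2-C6 came out 0.13 Å too long, which counts as a hit.

Which pairing of frontier orbitals has the narrower gap? The gap from the HOMO of partner B to the LUMO of partner A at B3LYP-D3(BJ)/def2-SVP, 6.4 eV, is larger than the gap from the HOMO of partner A to the LUMO of partner B at B3LYP-D3(BJ)/def2-SVP, 6.0 eV.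

How much bonding and how much charge go with those distances? By bond order is meant the Wiberg bond order in the IAO basis, by charge the IAO charge, at B3LYP-D3(BJ)/def2-SVP. Partner A has given up 0.14 e of charge at the transition state, and partner B has taken up 0.14 e of charge at the transition state. The new bonds carry C5-C8 with a bond order of 0.29 at the transition state and N2-C6 with a bond order of 0.22. Among the bonds already present in the partners one finds C5-N1 with a bond order of 1.29, C8-C6 with a bond order of 2.58 and N1-N2 with a bond order of 2.28.

How far have the new bonds travelled toward the product? C5-C8 has covered 29% of the way to its product bond order at the transition state, and N2-C6 has covered 20% of the way to its product bond order. The two forming bonds have made 25% of their change in bond order on average. The blind forecast that the transition state would be early holds: the saddle point is early.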